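`O=C(C(F)(F)F)[C:8]#[N+:9][S-:2].C[C:4](C)=[N:1]C(F)(F)F`

Two bonds have to be made in this step, C8-N1 and S2-C4: `O=C(C(F)(F)F)[C:8]#[N+:9][S-:2].C[C:4](C)=[N:1]C(F)(F)F>>C[C:4]1(C)[S:2][N:9]=[C:8](C(=O)C(F)(F)F)[N:1]1C(F)(F)F`. Start with the nitrile sulfide `O=C(C(F)(F)F)[C:8]#[N+:9][S-:2]`. C8 is triply bonded to N9, N9 carries a formal plus charge and S2 a formal minus charge, and C8 also holds a carbonyl group that bears a trifluoromethyl group. The other partner is the imine `C[C:4](C)=[N:1]C(F)(F)F`. C4 carries two methyl groups and is double-bonded to N1, and N1 bears a trifluoromethyl group. So N1 has to reach C8, and S2 has to reach C4. As drawn, C8-N9 goes from a triple to a double bond and N1-C4 drops to a single bond. The drawing ends at `CC1(C)SN=C(C(=O)C(F)(F)F)N1C(F)(F)F`, a five-membered ring.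

As drawn, from left to right, this step is a 1,3-dipolar cycloaddition of a nitrile sulfide to an imine.

What I want from the calculation is a height for the pass and a account of how the two new bonds are made. What follows is electronic energy at B3LYP-D3(BJ)/def2-SVP in the gas phase, with each barrier counted from the complex of the two partners, wherever nothing else is named. By bond order is meant the Wiberg bond order in the IAO basis.

The two bonds to watch on the climb are C8-N1 and S2-C4. Once 25% of the stretch of the path in which the bonds change lies behind, the electronic energy at B3LYP-D3(BJ)/def2-SVP in the gas phase has come to 9.3 kcal/mol above the complex of the two partners; C8-N1 measures 2.01 Å (bond order 0.32), S2-C4 measures 3.14 Å (0.11).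

Where does the transition state lie on that stretch? The transition state is reached at 26% of the stretch of the path in which the bonds change. How far have the bond changes come by then? Judged by how far the bond changes have come at the transition state, 22% on average (under 40% early, over 60% late), the transition state is early; the per cent of the stretch says where it lies on the way, which is another measure. And which of the two new bonds has come further at that point? C8-N1 is further along than S2-C4 at the transition state.

What does it cost to get over the pass? The calculation finds a barrier that comes to 9.3 kcal/mol in electronic energy above the complex of the two partners at B3LYP-D3(BJ)/def2-SVP in the gas phase. Beside it stands a barrier that comes to 10.6 kcal/mol in electronic energy above the complex of the two partners at ωB97M-V/def2-TZVP//B3LYP-D3(BJ)/def2-SVP in the gas phase.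

Do C8-N1 and S2-C4 change together or one after the other? Along the path C8-N1 changes before S2-C4. At what point has each of the two come half way? C8-N1 reaches half of its change at 34% of the stretch of the path in which the bonds change, and S2-C4 reaches half of its change at 60% of that stretch. The path has a single stage.

Then look at S2-C4 once more, the bond that joins the sulfur end to the imine carbon. Once 74% of the stretch of the path in which the bonds change lies behind, the electronic energy at B3LYP-D3(BJ)/def2-SVP in the gas phase has come to 13.4 kcal/mol below the complex of the two partners; C8-N1 measures 1.46 Å (bond order 0.95), S2-C4 measures 2.37 Å (0.63). The point at 74% of that stretch is not the path's end: its energy stands 12.3 kcal/mol above the minimum at the product end of the path. Overall the calculation gives a reaction energy that comes to -25.7 kcal/mol in electronic energy between the minima at the two ends of the path at B3LYP-D3(BJ)/def2-SVP in the gas phase. This step's reaction energy is better taken from ωB97M-V/def2-TZVP, which on the same geometries gives -35.3 kcal/mol.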